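`O=C(C(F)(F)F)[C:8]1=[C:2](Cl)[C@@H:9]2CC[C@H:6]1[C:5]2=[O:1]`

C9-C5 and C6-C5 are the two bonds that have to break in this reaction: `O=C(C(F)(F)F)[C:8]1=[C:2](Cl)[C@@H:9]2CC[C@H:6]1[C:5]2=[O:1]>>[O+:1]#[C-:5].O=C(C(F)(F)F)[C:8]1=[CH:6]CC[CH:9]=[C:2]1Cl`. As drawn, from left to right, this step is a cheletropic loss of carbon monoxide from a cyclic ketone to a diene.

The reactant is a bicyclic ketone: a six-membered carbon ring whose two opposite ring carbons are linked by a one-carbon bridge. The bridge carbon is C5, the carbonyl carbon, double-bonded to O1 and held by single bonds to C9 and C6. C9 and C6 each carry one hydrogen. Two links of two carbons run between them: one is a pair of methylene groups, the other is the C2-C8 double bond. C2 is bonded to C9 and carries a chlorine. C8 is bonded to C6 and carries a trifluoroacetyl group.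

Two molecules stand on the product side. One is carbon monoxide, made up of C5 and O1, drawn with a triple bond, a formal positive charge on O1 and a formal negative charge on C5. The other is the six-membered ring, now a cyclohexadiene. No pair of atoms that was apart in the reactant is bonded in the products. C9-C2 rises to a double bond, and C8-C6 rises to a double bond. C2-C8 drops to a single bond. The carbon-oxygen bond C5-O1, double in the ketone, is triple in carbon monoxide.

A reaction energy is the difference between the separate, relaxed molecules of the two sides; electronic energies in the gas phase are used throughout; the geometries come from B3LYP-D3(BJ)/def2-SVP and stay the same at both levels. From B3LYP-D3(BJ)/def2-SVP to ωB97M-V/def2-TZVP this step's reaction energy goes from 15.0 kcal/mol to 10.0 kcal/mol; the shift is -5.0 kcal/mol. Among the 454 steps counted for this class, the shift has its median at -4.6 kcal/mol; -6.5 kcal/mol to -3.4 kcal/mol holds eight of ten; this step, one of those counted, lies inside that span. For a further step in this class, take 4.6 kcal/mol off the value at B3LYP-D3(BJ)/def2-SVP, and the result estimates that step's reaction energy at ωB97M-V/def2-TZVP, with a margin of 1.9 kcal/mol, that span's farthest reach from its median; it is the shift's spread that the margin measures: how near either level comes to the true value is another matter. Worked on this step, 15.0 kcal/mol less 4.6 kcal/mol makes 10.4 kcal/mol; the value computed at ωB97M-V/def2-TZVP is 10.0 kcal/mol; the difference, 0.4 kcal/mol, is inside the margin.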